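At the transition state of this step, which new carbon-nitrogen bond is the shorter: the one at the alkyne carbon that bears hydrogen, or the one at the alkyne carbon that bears the chain?

The reaction as drawn is `C#C/C=C\CCCC/C=C\C#CC#CCCCC#C[C:5]#[CH:7].Fc1ccc(C[N:6]=[N+:8]=[N-:2])cc1>>C#C/C=C\CCCC/C=C\C#CC#CCCCC#C[c:5]1[cH:7][n:6](Cc2ccc(F)cc2)[n:8][n:2]1`.

The reaction is a cycloaddition of an azide to a terminal alkyne that gives the 1,4-triazole.

In the substrate, C7 carries one hydrogen, and C5 carries another carbon-carbon triple bond, which links it to the rest of the chain. The far end of the substrate, with its own terminal alkyne and its double bonds, appears unchanged in the product. In the fluorobenzyl azide, N6 carries the benzylic methylene group, N8 stands in the middle with a formal positive charge, and N2 stands at the end with a formal negative charge. The benzene ring of the azide carries fluorine opposite the benzylic methylene group.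

C7-N6 forms and C5-N2 forms. In the reactants, C7 and C5 share a triple bond, and N6, N8 and N2 make up a chain of three nitrogens. The product holds a five-membered ring of two carbons and three nitrogens, and all five of these atoms belong to it. The hydrogen on C7 stays on C7, and the benzylic group stays on N6. The drawing thus fixes which atoms pair up. It leaves open how long each new bond is at the transition state, and how those distances compare with the bonds in the finished ring.

C5-N2 in the transition state, 2.23 Å, is longer than C7-N6, 2.05 Å. The finished ring has a C7-N6 distance of 1.35 Å at the product end of the path and C5-N2 measuring 1.36 Å at the path's end.

What remains is the energy: how high does this structure lie, and where does the step finish?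

The geometries and energies were taken from a neural network potential named OrbMol v2. The potential approximates ωB97M-V/def2-TZVPD. Geometries and energies both carry a correction from a small network trained on similar steps at the potential's target DFT level.

For the energies, gas-phase electronic energy is meant, counted from the partners' complex.

The climb comes out as a barrier of 24.1 kcal/mol. The barrier starts from one conformer and arrangement of the partners, and a lower one may exist.

The step closes with a -69.6 kcal/mol reaction energy, from one end of the path to the other.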